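`C=[C:5](OC)[O:2][CH:1](N)[O:8]C`

The reacting carbon C1 of `C=[C:5](OC)[O:2][CH:1](N)[O:8]C` bears a hydrogen, an amino group and two oxygens: O8, which carries a methyl group, and O2, which links C1 to C5. C5 is the inner carbon of a carbon-carbon double bond with a methylene end, and it also bears a methoxy group beside O2. The step as drawn is `C=[C:5](OC)[O:2][CH:1](N)[O:8]C>>N[CH:1]=[O:2].C=[C:5](OC)[O:8]C`. Sorted by what happens to the bonds, this step stands with steps that start from one molecule, from two public data sets, recomputed at one level, in which likewise a carbon-oxygen bond forms, two carbon-oxygen bonds break and a carbon-oxygen single bond becomes a double bond. Of a structure only the changing bonds, and which of them have an atom in common, decide on membership; 10 non-hydrogen atoms is the largest member's size. One open-chain molecule splits into two: formamide, `N[CH:1]=[O:2]`, and the ketene dimethyl acetal `C=[C:5](OC)[O:8]C`. C1-O8 breaks and C5-O8 forms, which transfers the methoxy oxygen O8, with its methyl group, from C1 to C5. O2, the bridge between C1 and C5 in the reactant, stays on C1 alone: C5-O2 breaks, and C1-O2 rises to a double bond. At the transition state C5, O2, C1 and O8 form a ring of four atoms. C1 now bears the amino group, a hydrogen and the carbonyl oxygen O2; C5 now bears O8 in the place of O2, which gives it two methoxy groups. The two barriers told here count from the minimum at the reactant end of the path; in this class one molecule passes through the saddle point; all at B3LYP-D3(BJ)/def2-SVP in the gas phase, the geometries and harmonic frequencies too. To the electronic barrier is added the change in zero-point energy, the energy that a molecule's vibrations keep even at absolute zero. The electronic barrier of this step, 56.8 kcal/mol, becomes 53.4 kcal/mol with zero-point energy: the correction amounts to -3.4 kcal/mol. -2.7 kcal/mol is the median correction over 110 of the class's steps, and -3.4 kcal/mol to -1.6 kcal/mol holds four in five of them; the step told here lies at the lower end of that range. The rule to carry over: electronic barrier less 2.7 kcal/mol gives the barrier with zero-point energy, within 1.1 kcal/mol for at least four in five counted steps. Tried on this step: 56.8 kcal/mol with 2.7 kcal/mol taken off comes to 54.1 kcal/mol; the calculation gives 53.4 kcal/mol: 0.7 kcal/mol off, inside the margin.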